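The drawing comes first: `c1(c(ccc(c1)NC(Nc1nsc(n1)SC[CH:4]=[CH2:2])=O)Cl)C(F)(F)F.c1c([C:8]#[N+:5][O-:7])ccc(c1)F>>[O:7]1[C@H:4](CSc2nc(NC(Nc3cc(c(Cl)cc3)C(F)(F)F)=O)ns2)[CH2:2][C:8](=[N:5]1)c1ccc(F)cc1`. On the left stands the substrate, a urea with a chloro, trifluoromethyl aryl ring on one nitrogen and a thiadiazole on the other. The thiadiazole carries a sulfur, and the sulfur carries an allyl chain whose double bond runs from C4 to the terminal carbon C2. Beside it stands the fluorophenyl nitrile oxide, with its aryl ring on C8, and then N5 and O7 in a line. In the product C2 is bonded to C8 and C4 is bonded to O7, C2-C4 becomes single, and C8-N5 drops from triple to double. A five-membered ring has closed, and the urea and the thiadiazole are drawn the same on both sides.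

As drawn, the step is a cycloaddition of a nitrile oxide to a terminal alkene.

The forecaster had the drawings, the bonds that change, the method and the questions, and no number. The forecaster reasoned that both new bonds would form in a single step, at unequal rates. The forecaster expected both forming bonds to be long at the transition state, since it judged the reaction strongly exothermic. The forecaster expected C2-C8 to be the shorter of the two. The forecaster reasoned that C4-O7 would be the longer one, because the oxygen end would be less advanced. For the barrier, the forecaster thought the main cost would be bending the nitrile oxide away from linearity. The forecaster judged the alkene essentially unactivated, because a methylene would insulate the sulfur from the double bond. The forecaster reasoned that conjugation with the aryl group would raise the barrier slightly. It argued that alkyl substitution on the alkene and attractive contact within the large substrate would lower it. The forecaster concluded that the lowering would outweigh the raising.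

Now for what the calculation has. OrbMol v2 (a neural network potential) provided the geometries and energies. The potential imitates ωB97M-V with def2-TZVPD. Geometries and energies both include a correction from a small network trained on similar steps at the potential's target DFT level. Values are gas-phase electronic energy, measured from the isolated molecules. The step comes with a 5.5 kcal/mol barrier. The blind forecast of 9.0 kcal/mol for the barrier proved 3.5 kcal/mol too high. The two sides of the drawing are set apart by a -57.4 kcal/mol reaction energy, between the separate, relaxed molecules of the two sides. The barrier is that of a single initial conformer.

Next comes the saddle point itself, bond by bond. Wiberg bond orders and charges stem from GFN2-xTB. Among the bonds present in the reactants, the calculation yields a bond order of 1.68 for C2-C4 at the transition state, a bond order of 2.06 for C8-N5 and a bond order of 1.39 for N5-O7. On charge, the substrate has given up electron density at the saddle point and the fluorophenyl nitrile oxide has taken up electron density at the transition state.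

Now the two new bonds. For the carbon-carbon bond the computation gives a bond order of 0.27 for C2-C8 in the transition state. Beside it stand C2-C8 at 1.51 Å at the path's end and C2-C8 at 2.17 Å at the saddle point. The guess of 2.25 Å for C2-C8 was 0.08 Å too long. The new carbon-oxygen bond carries a bond order of 0.18 for C4-O7. Its lengths are C4-O7 at 1.44 Å at the end of the path and C4-O7 at 2.28 Å at the saddle. The forecast of 2.40 Å for C4-O7 came out 0.12 Å too long.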